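One bond forms and one bond breaks in the step drawn here: `[Pd+:2](<-[P:5](c1ccccc1)(C)C)([c:6]1coc(c(-c2ccc(cc2)C)c1=O)-c1ccc(S(=O)(=O)C)cc1)<-[OH:4][B-:3]1([c:1]2ccc(cc2)F)OCCO1>>[Pd:2]([c:1]1ccc(F)cc1)([c:6]1coc(-c2ccc(S(C)(=O)=O)cc2)c(c1=O)-c1ccc(C)cc1)(<-[P:5](C)(c1ccccc1)C)<-[OH:4][B:3]1OCCO1`. C1 leaves B3 for Pd2. The drawing shows a transmetalation from boron to palladium. The drawing places a positive charge on Pd2 and a negative charge on B3. A neural network potential named OrbMol v2 gave both geometries and energies. Three groups are drawn on Pd2: P5, the ring carbon C6, and O4 of a hydroxy group. P5 belongs to dimethylphenylphosphine. C6 lies in a six-membered ring holding one ring oxygen and one carbonyl group, and that ring also carries a methylphenyl group and a phenyl group bearing a methylsulfonyl substituent. B3 carries O4, two oxygens of a five-membered ring completed by two methylene groups, and C1, the ring carbon of a fluorophenyl group. That fluorophenyl group is the one that moves, and O4 links boron to the metal throughout.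

The drawing leaves several matters open. Where does C1 stand relative to Pd2 before the transfer begins? How far does C1 part from B3 on the way to the top of the barrier? Which groups face each other round the metal there? What becomes of the link between O4 and B3, and of the shape at boron? How much energy does the passage cost?

C1 already touches Pd2 at the start, though the drawing shows no bond between the two. Pd2-C1 passes from 2.33 Å in the starting form to 2.15 Å at the top of the barrier and to 2.04 Å in the final form. C1-B3 passes from 1.64 Å in the starting form to 1.99 Å at the top of the barrier. The angle Pd2-C1-B3 moves from 86° in the starting form to 75° at the top of the barrier. Attention now turns to the groups on the metal. Around Pd2, C1 faces P5 and O4 faces C6 at the top of the barrier. The angle C6-Pd2-O4 passes from 174° through 171° at the top of the barrier to 175°. In the drawing of the final form, O4 remains bonded to both Pd2 and B3, and B3 holds O4 and the two ring oxygens alone. B3-O4 goes from 1.57 Å through 1.46 Å at the top of the barrier to 1.39 Å. The total of the angles between the oxygens at B3 moves from 324° through 342° at the top of the barrier to 360°.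

The potential approximates ωB97M-V in def2-TZVPD. The energies of the step come from the same calculation. The measure is gas-phase electronic energy, from the starting form. The passage to the top carries an 11.7 kcal/mol barrier. A single initial conformer lies behind the barrier. Counted from the start, the final form is 1.8 kcal/mol lower, leaving a barrier of 13.5 kcal/mol for the way back. No further arrangement of the groups round palladium was computed.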